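Which ring of atoms carries the bond changes in `CC(C)/[CH:3]=[S+:1]/[O-:7].CCO[C:6](C)=[CH2:8]>>CCO[C@@:6]1(C)[O:7][S:1][C@@H:3](C(C)C)[CH2:8]1`? At the transition state the reacting atoms form a ring of five: S1, O7, C6, C8 and C3. The shape of that transition state is exo. Endo and exo go by the alkene's methyl group here, and not by its ether group. Neither reactant contains a ring as drawn, and the five atoms come from two separate molecules.

What does each reactant bring to that ring? The first brings three atoms in a row: O7 on S1, and S1 on C3. C3 is joined to S1 by a double bond and carries one hydrogen and an isopropyl group. S1 bears a formal positive charge and O7 a formal negative one, and S1-O7 is drawn as a single bond. The second reactant brings two atoms, those of its carbon-carbon double bond. C8 is a methylene end with two hydrogens. C6 carries a methyl group and an ethoxy group, whose oxygen stays outside the ring.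

Which atoms must meet? The ends of the three-atom row are C3 and O7, and the partners they find are C8 and C6. C3-C8 forms as a new bond and O7-C6 forms as a new bond, in the same step. C3-S1 drops to a single bond, and C8-C6 drops to a single bond.

What stands at the end of the step? The product `CCO[C@:6]1(C)[CH2:8][C@H:3](C(C)C)[S:1][O:7]1` is a five-membered ring as drawn: S1 is bonded to O7 and C3, O7 to C6, and C6 to C8, which closes on C3. It bears no formal charges. C3 keeps its isopropyl group, C6 keeps its methyl and ethoxy groups, and both are stereocentres as drawn.

How high is the barrier of this step?

Each number in a solvent rests on single points at the gas-phase geometries, in electronic energy at B3LYP-D3(BJ)/def2-SVP, and is set against the gas phase; the barrier is counted from the complex of the two partners; up to 0.5 kcal/mol counts as about the same. In the calculation this step has a barrier of 10.2 kcal/mol in the gas phase.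

For acetonitrile, the conductor-like model lowers the barrier by 0.6 kcal/mol; SMD lowers it by 0.8 kcal/mol. For toluene, the conductor-like model lowers the barrier by 0.3 kcal/mol; SMD lowers it by 0.6 kcal/mol: the first counts as about the same as in the gas phase. In the conductor-like model the barrier comes out about the same in acetonitrile and in toluene: 0.3 kcal/mol apart.

The charges are IAO charges. The labelled atoms are S1, O7 and C3 of the first reactant and C6 and C8 of the second; at them C3-C8 and O7-C6 form, while C3-S1 and C8-C6 drop to a single bond. Signs aside, the labelled atoms bear 0.36 e less charge at the transition state than at the reactant end of the path. Of every 100 steps computed alike whose labelled atoms bear over 0.10 e less charge, signs aside, at the transition state, acetonitrile in the conductor-like model lowers the barrier in 31, leaves it about the same in 35 and raises it in 34: this step is one of the 31 with the lower barrier; in SMD acetonitrile lowers this step's barrier. On the same geometries the more reliable ωB97M-V/def2-TZVP gives this step a gas-phase barrier of 17.3 kcal/mol.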